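Student: Which number is "the barrier" of a step, when one saddle point can be quoted in so many ways?

Tutor: Let us take one step and begin with its structures: `C[C@H:2]1[CH:3]=[C:6](c2cccc(C#N)c2)[CH2:4][S:9]1(=O)=O>>C/[CH:2]=[CH:3]\[C:6](c1cccc(C#N)c1)=[CH2:4].O=[S:9]=O`. The reactant is a five-membered ring. In it, S9 carries two oxygens and is bonded to C2 and to C4. C2 bears a methyl group, C4 is a methylene carbon, and C6 carries a phenyl ring with a cyano group in the meta position. C3 bears only a hydrogen. As drawn, C2-S9 and C4-S9 both break and sulfur dioxide leaves. In the open chain, C2-C3 rises to a double bond, C6-C4 rises to a double bond, and C3-C6 drops to a single bond. The step drawn here, read from left to right, is a cheletropic loss of sulfur dioxide from a 3-sulfolene to a diene.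

So what is open? How high does the saddle point stand above the reactant? How does that figure move with the kind of energy, and how does it move with the level of theory?

Let us fix the convention: the level is ωB97M-V/def2-TZVP//B3LYP-D3(BJ)/def2-SVP in the gas phase and the energies are given in electronic energy, unless something else is named; a barrier is counted from the reactant at its lowest located minimum. The calculation gives the step a 37.7 kcal/mol barrier in electronic energy above the reactant at its lowest located minimum at ωB97M-V/def2-TZVP//B3LYP-D3(BJ)/def2-SVP in the gas phase.

Now we walk through the kinds of energy. Zero-point energy comes in, and the step shows a 35.6 kcal/mol barrier in electronic energy with zero-point energy above the reactant at its lowest located minimum at ωB97M-V/def2-TZVP//B3LYP-D3(BJ)/def2-SVP in the gas phase. Enthalpy is next, with a 36.0 kcal/mol barrier in enthalpy above the reactant at its lowest located minimum at ωB97M-V/def2-TZVP//B3LYP-D3(BJ)/def2-SVP in the gas phase. Free energy follows, with a 35.0 kcal/mol barrier in free energy (harmonic, 1 atm) above the reactant at its lowest located minimum at ωB97M-V/def2-TZVP//B3LYP-D3(BJ)/def2-SVP in the gas phase.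

The treatment of low modes after Grimme gives each vibration an entropy between that of a harmonic oscillator and that of a free rotor, the softer the vibration the closer to the rotor, while zero-point energy and enthalpy stay harmonic. With that treatment the step shows a 35.0 kcal/mol barrier in free energy (low modes after Grimme, 1 atm) above the reactant at its lowest located minimum at ωB97M-V/def2-TZVP//B3LYP-D3(BJ)/def2-SVP in the gas phase. The standard state comes next, with a 35.0 kcal/mol barrier in free energy (harmonic, 1 M) above the reactant at its lowest located minimum at ωB97M-V/def2-TZVP//B3LYP-D3(BJ)/def2-SVP in the gas phase and a 35.0 kcal/mol barrier in free energy (low modes after Grimme, 1 M) above the reactant at its lowest located minimum at ωB97M-V/def2-TZVP//B3LYP-D3(BJ)/def2-SVP in the gas phase.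

The level of the geometries has its own shifts between kinds of energy: going from electronic energy to electronic energy with zero-point energy at B3LYP-D3(BJ)/def2-SVP in the gas phase lowers the barrier, counted from the reactant at its lowest located minimum, by 2.2 kcal/mol. Likewise, going from electronic energy to enthalpy at B3LYP-D3(BJ)/def2-SVP in the gas phase lowers the barrier, counted from the reactant at its lowest located minimum, by 1.8 kcal/mol. For free energy, going from electronic energy to free energy (harmonic, 1 atm) at B3LYP-D3(BJ)/def2-SVP in the gas phase lowers the barrier, counted from the reactant at its lowest located minimum, by 2.8 kcal/mol, and going from electronic energy to free energy (low modes after Grimme, 1 atm) at B3LYP-D3(BJ)/def2-SVP in the gas phase lowers the barrier, counted from the reactant at its lowest located minimum, by 2.7 kcal/mol.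

Now keep the structures and change the level alone. On the geometries optimised at B3LYP-D3(BJ)/def2-SVP, the saddle point's and those of the minima on both sides, the barrier in electronic energy above the reactant at its lowest located minimum in the gas phase comes to 23.3 kcal/mol at B3LYP-D3(BJ)/def2-SVP, 31.9 kcal/mol at M06-2X/6-311+G(d,p), 35.8 kcal/mol at M06-2X/def2-TZVP, 33.0 kcal/mol at ωB97X-D/6-311+G(d,p) and 37.7 kcal/mol at ωB97M-V/def2-TZVP.

Each of these can be set beside the level of the geometries. Set against B3LYP-D3(BJ)/def2-SVP, M06-2X/6-311+G(d,p)//B3LYP-D3(BJ)/def2-SVP raises the barrier, counted from the reactant at its lowest located minimum, by 8.6 kcal/mol, both in electronic energy in the gas phase. With the second basis set, set against B3LYP-D3(BJ)/def2-SVP, M06-2X/def2-TZVP//B3LYP-D3(BJ)/def2-SVP raises the barrier, counted from the reactant at its lowest located minimum, by 12.5 kcal/mol, both in electronic energy in the gas phase. The third comparison brings in another functional: set against B3LYP-D3(BJ)/def2-SVP, ωB97X-D/6-311+G(d,p)//B3LYP-D3(BJ)/def2-SVP raises the barrier, counted from the reactant at its lowest located minimum, by 9.7 kcal/mol, both in electronic energy in the gas phase.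

And where does the step lead? The path shows a 1.4 kcal/mol reaction energy in electronic energy between the minima at the two ends of the path at B3LYP-D3(BJ)/def2-SVP in the gas phase. It also shows a 13.7 kcal/mol reaction energy in electronic energy between the minima at the two ends of the path at ωB97M-V/def2-TZVP//B3LYP-D3(BJ)/def2-SVP in the gas phase.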